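`C[n:7]1[n:5][c:1](C2OCCO2)[o:2][c:9]1=O`

Read the drawing for its substituents: a methyl group stands on N7, and a dioxolane ring, joined through its acetal carbon, stands on C1 in `C[n:7]1[n:5][c:1](C2OCCO2)[o:2][c:9]1=O>>C[N-:7][N+:5]#[C:1]C1OCCO1.O=[C:9]=[O:2]`. As drawn, from left to right, this step is a loss of carbon dioxide from a 1,3,4-oxadiazol-2(3H)-one to a nitrile imine. The heterocycle of the reactant `C[n:7]1[n:5][c:1](C2OCCO2)[o:2][c:9]1=O` has five ring atoms. Within it, N7 is bonded to N5 and to the carbonyl carbon C9, and O2 links C9 to C1. Two bonds break: C1-O2 and N7-C9. C9 departs with its carbonyl oxygen and with O2 as carbon dioxide, `O=[C:9]=[O:2]`, and C9-O2 gains double-bond character. The other product, `C[N-:7][N+:5]#[C:1]C1OCCO1`, holds a chain of C1, N5 and N7. C1-N5 is drawn there as a triple bond, N5 carries a formal positive charge and N7 a formal negative charge. The acetal carbon on C1 bears two ring oxygens and one hydrogen. Barriers are heights above the reactant at its lowest located minimum; one level serves throughout, B3LYP-D3(BJ)/def2-SVP, and the energies are electronic; no structure was relaxed in a solvent model: each such model acts on the gas-phase geometries as they are. In the gas phase this step's barrier is 54.5 kcal/mol; in a conductor-like polarizable continuum model of acetonitrile it is 52.1 kcal/mol, and the shift is -2.4 kcal/mol. Across the 111 steps counted in this class, a median shift of -4.0 kcal/mol is found, and a span of -5.4 kcal/mol to -2.7 kcal/mol for eight of ten; this step, itself counted, lies above that span. As for a further step of this class, take 4.0 kcal/mol off its barrier in the gas phase to estimate the one in the conductor-like model of acetonitrile; that estimate has a margin of 1.4 kcal/mol (so far does the span reach from its median); what the margin covers is the shift's spread among the counted steps, not a model's error. On the present step 54.5 kcal/mol less 4.0 kcal/mol comes out at 50.5 kcal/mol, while the conductor-like model of acetonitrile gives 52.1 kcal/mol, and that leaves 1.6 kcal/mol, outside the margin; with nothing taken off the gap would be 2.4 kcal/mol.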